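Question: for the step `Clc1ccc([CH:7]=[N+:3]=[N-:9])cc1.C[C:6]#[CH:5]>>C[C:6]1=[CH:5][N:9]=[N:3][C@H:7]1c1ccc(Cl)cc1`, how high is the barrier and what does the transition state look like?

The forecaster reasoned that the diazo carbon C7 would be the nucleophilic end of the dipole. It reasoned, probably mistakenly, that the aryl group on C7 should enlarge the occupied orbital on that carbon (conjugation tends instead to spread that orbital into the aryl ring). The distance C7-C6 was therefore expected to be the shorter of the two forming distances at the transition state, with N9-C5 the longer one. The forecaster reasoned that the methyl group on C6 would push electron density onto C5 and would make attack of C7 at C6 less favourable than the other orientation. It also expected the chlorophenyl group to stabilise the dipole. The forecaster concluded that both effects should raise the barrier above the complex of the two partners. The forecaster expected a strongly exergonic step, with an early transition state and both forming bonds still long.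

The step drawn here, read from left to right, is a 1,3-dipolar cycloaddition of a diazo compound to an alkyne.

For the calculation, partner A is `[N-:9]=[N+:3]=[CH:7]c1ccc(Cl)cc1`, which bears N3, C7 and N9, and partner B is `[CH:5]#[C:6]C`, which bears C5 and C6. The structures as drawn fix the connections. C7 carries the chlorophenyl ring and one hydrogen, N3 is the central nitrogen, joined to C7 and N9, C6 carries the methyl group, and C5 is the terminal alkyne carbon with its hydrogen. Two bonds form, C7-C6 and N9-C5, and they close a five-membered ring of C7, N3, N9, C5 and C6. In that ring C7-N3 drops to a single bond and C6-C5 drops to a double bond.

The search for the saddle point ends at a structure with a single imaginary frequency of 479i cm-1. The new carbon-carbon contact there stands at a C7-C6 distance of 2.28 Å at the transition state, and the forecast of 2.25 Å for C7-C6 turned out 0.03 Å too short, which counts as a hit. The new carbon-nitrogen contact stands at an N9-C5 distance of 2.23 Å. The forecast of 2.55 Å for N9-C5 turned out 0.32 Å too long. The finished ring has a C7-C6 distance of 1.51 Å at the product end of the path and an N9-C5 distance of 1.43 Å.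

Next comes the look of the transition state. By bond order is meant the Wiberg bond order in the IAO basis, by charge the IAO charge, at B3LYP-D3(BJ)/def2-SVP. How far have the new bonds come at the saddle point? The computed structure has a C7-C6 bond order of 0.29 at the transition state and an N9-C5 bond order of 0.30. C7-C6 stands at 29% of its change in bond order, and N9-C5 stands at 27% of its change in bond order. On average the two forming bonds stand at 28% of their change in bond order. The blind forecast that the transition state would be early holds: the saddle point is early.

The bonds that the two partners bring along show a C7-N3 bond order of 1.25 at the transition state, a C6-C5 bond order of 2.54 and an N9-N3 bond order of 2.27. Along the path the bonds change in one stage, and C7-C6 and N9-C5 are about equally far along at the transition state, with a synchronicity of 0.96 at the transition state. C7-C6 makes up 58% of the stretching of the two forming bonds in the imaginary mode, and N9-C5 makes up 42% of the stretching of the two forming bonds in the imaginary mode.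

Turning to the orbitals of the two molecules, partner A has the HOMO of partner A at -5.7 eV at B3LYP-D3(BJ)/def2-SVP and the LUMO of partner A at -1.8 eV at B3LYP-D3(BJ)/def2-SVP. Partner B has the HOMO of partner B at -7.3 eV at B3LYP-D3(BJ)/def2-SVP and the LUMO of partner B at 1.3 eV at B3LYP-D3(BJ)/def2-SVP. Across the pair, the gap from the HOMO of partner A to the LUMO of partner B at B3LYP-D3(BJ)/def2-SVP, 7.0 eV, is larger than the gap from the HOMO of partner B to the LUMO of partner A at B3LYP-D3(BJ)/def2-SVP, 5.5 eV. As for charge, partner A has given up 0.06 e of charge at the transition state, and partner B has taken up 0.06 e of charge at the transition state.

The remaining question is the height of the climb. What follows is free energy (low modes after Grimme, 1 atm) at ωB97M-V/def2-TZVP on geometries from B3LYP-D3(BJ)/def2-SVP in the gas phase, with each barrier counted from the complex of the two partners, wherever nothing else is named. The closure of the ring comes with a reaction energy that comes to -41.7 kcal/mol in free energy (low modes after Grimme, 1 atm) between the minima at the two ends of the path at ωB97M-V/def2-TZVP//B3LYP-D3(BJ)/def2-SVP in the gas phase. For the barrier itself, one set of structures, the saddle point and the minima on both sides as optimised at B3LYP-D3(BJ)/def2-SVP, gives a barrier in free energy (low modes after Grimme, 1 atm) above the complex of the two partners in the gas phase of 22.3 kcal/mol at B3LYP-D3(BJ)/def2-SVP, 20.6 kcal/mol at B3LYP-D3(BJ)/6-31G(d), 23.4 kcal/mol at B3LYP-D3(BJ)/def2-TZVP, 25.2 kcal/mol at ωB97X-D/def2-SVP and 24.7 kcal/mol at ωB97M-V/def2-TZVP. The blind forecast of 23.0 kcal/mol for the barrier in free energy (low modes after Grimme, 1 atm) above the complex of the two partners at ωB97M-V/def2-TZVP//B3LYP-D3(BJ)/def2-SVP in the gas phase turned out 1.7 kcal/mol too low, which counts as a hit.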